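How can one saddle point have several barriers, and which of them is the barrier of this step?

Start with the bonds to be made in `CC(=O)[CH:9]=[N+:7]=[N-:4].CS(=O)(=O)[C:8]#[N:5]>>CC(=O)[C@H:9]1[N:7]=[N:4][N:5]=[C:8]1S(C)(=O)=O`: C9-C8 forms and N4-N5 forms. C9 is the diazo carbon, with a hydrogen and a carbonyl group on it, and N4 is the terminal nitrogen at the other end of that unit. C8 and N5 are the two atoms of the cyano group, and C8 also carries the sulfonyl group. C9-N7 drops to a single bond, and the triple bond C8-N5 ends up double. The new ring in the product holds five atoms: C9, N7, N4, N5 and C8. The step drawn here, read from left to right, is a 1,3-dipolar cycloaddition of a diazo compound to a nitrile. In the transition state the reacting atoms form a ring of five atoms, and the carbonyl group on C9 is s-cis.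

That saddle point raises three questions. How high is it? What is its height counted from? And how far does the number move when the same geometries are taken to another level?

Barriers are counted from the separated molecules; unless something else is named they are given in electronic energy, in the gas phase, at ωB97M-V/def2-TZVP//B3LYP-D3(BJ)/def2-SVP. For this step the calculation gives a 12.0 kcal/mol barrier in electronic energy above the separated molecules at ωB97M-V/def2-TZVP//B3LYP-D3(BJ)/def2-SVP in the gas phase.

Now the starting point. The separated molecules are one place to begin, and the complex that the two partners form is another. That second start gives a 16.8 kcal/mol barrier in electronic energy above the complex of the two partners at ωB97M-V/def2-TZVP//B3LYP-D3(BJ)/def2-SVP in the gas phase.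

The distance between the two starting points can also be read at the level that optimised the geometries, which has a 4.2 kcal/mol barrier in electronic energy above the separated molecules at B3LYP-D3(BJ)/def2-SVP in the gas phase. Counted from the complex of the two partners the barrier in electronic energy at B3LYP-D3(BJ)/def2-SVP in the gas phase is 8.8 kcal/mol higher than counted from the separated molecules. The depth of the complex is no sharp number here: in a double-zeta basis close partners borrow each other's basis functions, and that lowers both the complex and the transition state by a few kcal/mol against the separated molecules.

Now hold the geometries and change the level alone. What does each level give? On the geometries optimised at B3LYP-D3(BJ)/def2-SVP, the saddle point's and those of the minima on both sides, the barrier in electronic energy above the separated molecules in the gas phase comes to 4.2 kcal/mol at B3LYP-D3(BJ)/def2-SVP, 5.0 kcal/mol at B3LYP-D3(BJ)/6-31G(d), 12.9 kcal/mol at M06-2X/def2-TZVP and 12.0 kcal/mol at ωB97M-V/def2-TZVP.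

Take the shifts one at a time, each against the level that optimised the geometries. In electronic energy in the gas phase, the change from B3LYP-D3(BJ)/def2-SVP to B3LYP-D3(BJ)/6-31G(d)//B3LYP-D3(BJ)/def2-SVP moves the barrier, counted from the separated molecules, by 0.8 kcal/mol, which counts as about the same. Next comes the other comparison: in electronic energy in the gas phase, the change from B3LYP-D3(BJ)/def2-SVP to M06-2X/def2-TZVP//B3LYP-D3(BJ)/def2-SVP raises the barrier, counted from the separated molecules, by 8.7 kcal/mol.

Where does the step lead? The path has a reaction energy in electronic energy between the minima at the two ends of the path at B3LYP-D3(BJ)/def2-SVP in the gas phase that comes to -4.6 kcal/mol. It also has a reaction energy in electronic energy between the minima at the two ends of the path at ωB97M-V/def2-TZVP//B3LYP-D3(BJ)/def2-SVP in the gas phase that comes to -8.3 kcal/mol.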